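Faced with `O=[CH:4][C:1](=[O:2])[NH:5][CH3:8]>>[CH4:8].O=[CH:4][N:5]=[C:1]=[O:2]`, the forecaster thought that methane would leave in one event and that the formyl carbon would move over to nitrogen.

Read the drawing atom by atom. N5 carries H5 and the methyl carbon C8. N5 is also bonded to the carbonyl carbon C1, which holds O2 and the formyl carbon C4. On the right stand methane and a chain in which N5 sits between C4 and C1, with C1 doubly bonded to N5 and to O2. Two bonds form, C8-H5 and N5-C4, and three break, N5-H5, C1-C4 and C8-N5.

The forecaster reasoned that the shift of C4 from C1 to N5 would have to run while nitrogen lost both its methyl group and its hydrogen. It reasoned that nothing in the reactant would prepare the molecule for this. The forecaster argued that the new C8-H5 bond would need a tight cyclic arrangement of N5, C8 and H5 with poor orbital overlap. It expected no help for the moving carbon from the aldehyde group. The forecaster concluded that a rearrangement expelling a saturated alkane should demand energy well above ordinary organic barriers. For the saddle point the forecaster pictured C4 roughly bridging C1 and N5, with C1-C4 clearly stretched. It expected N5-H5 to lengthen with H5 on its way to the leaving methyl carbon. With bond breaking advanced and the new bonds unformed, the forecaster judged that the transition state would lie roughly midway.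

Now to the optimised structures, beginning with the hydrogen on nitrogen. The reactant has an N5-H5 distance of 1.02 Å at the reactant end of the path, and the saddle point has an N5-H5 distance of 1.20 Å at the transition state. The forecast of 1.35 Å for N5-H5 is 0.15 Å longer than the calculated value.

The link between the formyl carbon and the carbonyl carbon comes next. The optimised reactant carries a C1-C4 distance of 1.53 Å at the reactant end of the path, and the saddle point carries a C1-C4 distance of 1.59 Å at the transition state. For this link, the forecast of 2.00 Å for C1-C4 is 0.41 Å longer than the calculated value.

The methyl carbon is the other atom to follow. Its bond to nitrogen appears in the reactant as a C8-N5 distance of 1.44 Å at the reactant end of the path, and the saddle point has a C8-N5 distance of 2.23 Å at the transition state. The two new bonds can be read at the same point, which shows a C8-H5 distance of 1.28 Å and an N5-C4 distance of 2.33 Å. At the other end of the path they stand at a C8-H5 distance of 1.10 Å at the product end of the path and an N5-C4 distance of 1.40 Å.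

What does a synthetic chemist pay for all this reorganisation? Barriers are counted from the minimum at the reactant end of the path; unless something else is named they are given in electronic energy, in the gas phase, at ωB97M-V/def2-TZVP//B3LYP-D3(BJ)/def2-SVP. For this step the calculation gives a barrier of 97.0 kcal/mol in electronic energy above the minimum at the reactant end of the path at ωB97M-V/def2-TZVP//B3LYP-D3(BJ)/def2-SVP in the gas phase. The blind forecast of 85.0 kcal/mol for the barrier in electronic energy above the minimum at the reactant end of the path at ωB97M-V/def2-TZVP//B3LYP-D3(BJ)/def2-SVP in the gas phase lies 12.0 kcal/mol under the calculated value. The same path carries a reaction energy in electronic energy between the minima at the two ends of the path at ωB97M-V/def2-TZVP//B3LYP-D3(BJ)/def2-SVP in the gas phase that comes to 3.3 kcal/mol.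

Electron bookkeeping comes next. The bond orders are of Wiberg's kind, in the IAO basis and the charges are IAO charges, at B3LYP-D3(BJ)/def2-SVP. Around the methyl carbon the transition structure shows a C8-N5 bond order of 0.39 at the transition state and a C8-H5 bond order of 0.43. The methyl carbon's charge is worth a look as well. The reactant has C8 with a charge of -0.28 e at the reactant end of the path, and the saddle point has C8 with a charge of -0.39 e at the transition state.

Turning these bond orders into progress, C8-N5 has covered 61% of the way to its product bond order, and C8-H5 has covered 44% of the way to its product bond order. For the hydrogen's old bond, N5-H5 has covered 45% of the way to its product bond order. The formyl carbon tells its own story: C1-C4 has covered 17% of the way to its product bond order, and N5-C4 has covered 6% of the way to its product bond order. The bond order of C1-C4 at the transition state, 0.76, is larger than that of C8-N5, 0.39. Along the path C1-C4 lags behind C8-N5. On C1 itself the structure shows an N5-C1 bond order of 1.50 at the transition state and a C1-O2 bond order of 1.60.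

Across the whole step, on average the several forming and breaking bonds stand at 35% of their change in bond order, and the bonds show a synchronicity of 0.67 at the transition state. As for where the saddle point lies on the path, the blind forecast that the transition state would be central does not hold: the saddle point is early.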